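Notes to self, groups read off the drawing, with the reaction as drawn: `COc1ccc([C:2]2=[C:1](C)[CH2:3][N:4]=[N:6][CH2:8]2)cc1>>COc1ccc([C:2]([C:1](C)=[CH2:3])=[CH2:8])cc1.[N:4]#[N:6]`. C2 carries a para-methoxyphenyl group, attached directly through a carbon of the aryl ring, and C1 carries a methyl group. The methoxy group stands para to the point of attachment, so it is separated from C2 by the aryl ring. C1 and C2 are joined by the ring double bond. C3 and C8 are methylene carbons with two hydrogens each and no substituent. N4 is bonded to C3, N6 is bonded to C8, and the two nitrogens are joined by a double bond and carry no group. The reactant ring has six members: C2, C1, C3, N4, N6, C8, and back to C2. The two sides of the ring differ. Going one way from the nitrogen pair I reach C3 and then the methyl-bearing C1, and going the other way I reach C8 and then the aryl-bearing C2.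

The step drawn here, read from left to right, is a retro-Diels-Alder loss of dinitrogen from a 3,6-dihydropyridazine to a diene.

Now the account of the bonds. Two bonds break: C3-N4 and C8-N6. These are the two carbon-nitrogen bonds of the ring, so the ring opens at both places and one molecule becomes two. The nitrogen pair leaves as dinitrogen, and N6-N4 rises to a triple bond. What remains is the chain C3, C1, C2, C8, with all four carbons still linked in that order. C3-C1 rises to a double bond. C2-C8 rises to a double bond. C1-C2 drops to a single bond. So the one carbon-carbon double bond of the reactant gives way to two in the diene, and C3 and C8 become its methylene ends. C1 and C2 are its inner carbons, and they keep the methyl group and the aryl group exactly where they were drawn. No hydrogen changes its carbon. My tally is six bonds on the list: two broken, three going up in order, one going down. Each of the four bonds that change order links atoms already bonded in the reactant, so no pair of atoms that started apart ends up bonded.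

A bond's progress is the share made of its change in Wiberg bond order from end to end of the path; the energies, electronic, in the gas phase, at B3LYP-D3(BJ)/def2-SVP, count from the minimum at the reactant end of the path. The barrier comes to 12.0 kcal/mol, the reaction energy to -30.4 kcal/mol. The saddle point in numbers: C3-N4 1.89 Å (bond order 0.55) and C8-N6 1.80 Å (bond order 0.60). 40%: so far, on the mean, the two breaking bonds have come at the saddle point; over 274 steps of the class, computed alike, the median is 38%, and the middle eight tenths run from 35% to 41%: this step lies at the upper edge of that span, within a point of its end. These steps split at their median reaction energy, -31.5 kcal/mol: the more downhill half has its saddle points at a median of 38%, the other half at 39%: within a point of each other: in this class the two halves do not part; this step is of the less downhill half. Beside two other classes computed alike, from the most downhill on, each with its median reaction energy and the median of how far the bonds have come at its saddle points: this step's class, 274 steps: -31.5 kcal/mol, 38%; a 1,3-dipolar cycloaddition of an azimine to an alkene, 45 steps: -26.9 kcal/mol, 39%; a [2+2] cycloreversion of a beta-lactam to an alkene and an isocyanate, 34 steps: +13.8 kcal/mol, 66%. A next step of this step's class has 3 points to allow for around the class's median: eight of ten or more of its steps keep within that. On the same geometries the more reliable ωB97M-V/def2-TZVP gives this step a reaction energy of -35.5 kcal/mol. At ωB97M-V/def2-TZVP the median reaction energy for this step's class would be about -36 kcal/mol in place of -31.5 kcal/mol.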